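Start with the groups beside the join in compound P, `C1(c2ccc(cc2O[C@H:12]([c:3]2ccc[cH:1][c:2]2-[c:9]2[c:8](ccc[cH:11]2)[C@H:7]2Oc3c(ccc([OH:4])c3)C(C2)=O)C1)[OH:5])=O`: two benzene rings meet at C2-C9, and each one carries, on the neighbouring atom, a six-membered ring holding one oxygen and a ketone, itself fused to a hydroxy-bearing benzene ring. Of the four atoms beside the axis of compound P, C3 bears a branched alkyl carbon, C1 bears a hydrogen, C8 bears a branched alkyl carbon and C11 bears a hydrogen. In compound Q, `n1c[cH:17][c:20]([n:14]1[CH:19]1CCCCC1)-[c:15]1[cH:18]cn2ncnc(N)[c:16]12`, a pyrazole meets a five-membered ring at C20-C15, with a cyclohexyl group on N14; the five-membered ring shares C16 and a nitrogen with a six-membered ring holding three nitrogens in all, and an amino group sits on the carbon bonded to C16. Next to the axis of compound Q, C17 bears a hydrogen, N14 bears a branched alkyl carbon, C18 bears a hydrogen and C16 belongs to a fused ring. Both drawings share one plan: a single bond between two aromatic rings, and on each ring one flanking atom with a hydrogen and one with a substituent or a fused ring. In each the step is the passage of two joined aromatic rings through a common plane. The drawings part at ring size, with six-membered rings on both sides of the join in compound P and five-membered rings on both sides in compound Q, and a ring nitrogen flanks the join in compound Q alone. Both geometries and energies were obtained with OrbMol v2 (a neural network potential). Going through the plane brings C3 of compound P past C11 and C1 past C8, and going through the plane brings N14 of compound Q past C18 and C17 past C16. Gas-phase electronic energy is meant, measured from the first minimum. The turn costs a climb of 31.0 kcal/mol to the saddle point for compound P. A single starting conformer stands behind each barrier. The end of compound P lies 6.2 kcal/mol above the start, and the same path carries a barrier of 24.8 kcal/mol for the way back of compound P. The twist of one ring against the other of compound P goes from about 75° at the outset to 4° at the top and to about 70° at the finish. At the top the torsion C3-C2-C9-C8 of compound P comes to 174°. H12 and H7 are the single hydrogens on the ring carbons attached at C3 and C8, while H11 sits on C11 and H1 on C1. On the edge where C3 of compound P faces C11, the closest contact at the top is H12···H11 at 1.63 Å, and on the edge where C1 of compound P faces C8, the closest contact at the top is H1···H7 at 1.67 Å. The angle C2-C9-C8 of compound P goes from 122° at the outset to 127° at the top and to 122° at the finish, and at the outset C2-C9 of compound P is 1.49 Å, at the top 1.53 Å, at the finish 1.49 Å. H4 is the hydroxy hydrogen of the fused ring system on C8, and O5 the hydroxy oxygen of the one on C3. The distance H4···O5 of compound P goes from 2.0 Å at the outset to 16.7 Å at the top and to 16.3 Å at the finish. The pyrazole and its partner pass each other over a barrier of 13.8 kcal/mol for compound Q. The potential imitates ωB97M-V in def2-TZVPD. The angle between the two ring planes of compound Q is about 75° at the outset, 16° at the top and about 70° at the finish. H19 is the hydrogen on the cyclohexyl carbon bonded to N14, and H18 sits on C18. Where N14 of compound Q passes C18, H19···H18 closes to 1.96 Å at the top. One way over the top was computed for each molecule, and more may exist. The end of compound Q lies at 0.4 kcal/mol against the start, which counts as level. Compound Q passes over a barrier 17.2 kcal/mol lower than that of compound P. Outside the two joined rings, compound P carries two hydroxy groups and two ketones, and compound Q carries an amino group and a cyclohexyl ring. These are different molecules, so a gap in barrier need not come from the axis alone.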